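`CCOC(=O)/[CH:1]=[CH:5]/[O:6][CH2:8][C:3]#[CH:7]>>CCOC(=O)[C@H:1]([CH:7]=[C:3]=[CH2:8])[CH:5]=[O:6]`

`COc1ccc(/[CH:1]=[CH:5]/[O:6][CH2:8][C:3]#[CH:7])cc1>>COc1ccc([C@H:1]([CH:7]=[C:3]=[CH2:8])[CH:5]=[O:6])cc1`

Each of the two reactions drawn here, read from left to right, is a propargyl Claisen-type [3,3]-sigmatropic rearrangement to an allene.

The single change between the two structures is the group on C1: the ethoxycarbonyl member bears an ethyl ester group there, and the 4-methoxyphenyl member bears a benzene ring with a methoxy group opposite its link to C1. In both members the reactant is an ether. O6 joins the alkene carbon C5 to the methylene carbon C8 of a propargyl unit, and C1, C5, O6, C8, C3 and C7 make up a chain of six atoms that ends at the terminal alkyne carbon C7. In both reactions C1-C7 forms and O6-C8 breaks. C5-O6 rises to a double bond, C1-C5 drops to a single bond, C8-C3 rises to a double bond, and the triple bond C3-C7 drops to a double bond. The changed group sits directly on C1, an atom that gains a bond. Each product is both an aldehyde and a terminal allene: C5 and O6 form the aldehyde group, C7, C3 and C8 form the allene, and C1 is a tetrahedral stereocentre bearing hydrogen, C5, C7 and the ethoxycarbonyl or 4-methoxyphenyl group.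

One set of geometries, from B3LYP-D3(BJ)/def2-SVP, serves both levels; the two barriers have the same kind of zero: the reactant at its lowest located minimum; the numbers compared are electronic energies in the gas phase; two barriers that lie 1.0 kcal/mol or less apart count as too close to call.

For the ethoxycarbonyl member the barrier at B3LYP-D3(BJ)/def2-SVP is 30.2 kcal/mol, for the 4-methoxyphenyl member it is 26.2 kcal/mol: the two lie 4.0 kcal/mol apart, and the 4-methoxyphenyl member has the lower barrier.

At B3LYP-D3(BJ)/def2-TZVP the barrier is 29.0 kcal/mol for the ethoxycarbonyl member and 24.6 kcal/mol for the 4-methoxyphenyl member; the 4-methoxyphenyl member's is the lower by 4.4 kcal/mol.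

Set against B3LYP-D3(BJ)/def2-SVP, B3LYP-D3(BJ)/def2-TZVP moves the ethoxycarbonyl member's barrier by -1.2 kcal/mol and the 4-methoxyphenyl member's by -1.6 kcal/mol; the gap, the 4-methoxyphenyl member's barrier less the ethoxycarbonyl member's, goes from -4.0 kcal/mol to -4.4 kcal/mol: a move of 0.4 kcal/mol.

For the 79 pairs counted in this class, which 54 reactions make up, a gap moves by 0.3 kcal/mol in the median where a barrier moves by 1.2 kcal/mol (sizes alone), and by 0.4 kcal/mol or less in eight pairs of ten; where the gap is called at B3LYP-D3(BJ)/def2-SVP, in 64 pairs, the order holds at B3LYP-D3(BJ)/def2-TZVP in 64, turns in none and is too close to call in none; the count takes in this pair too.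

Turning to a further pair of the class, what the gap is at B3LYP-D3(BJ)/def2-SVP serves as the estimate at B3LYP-D3(BJ)/def2-TZVP, and eight of ten stay within 0.4 kcal/mol of that; the barriers themselves move at least twice as far: 1.2 kcal/mol in the median against 0.3 kcal/mol; none of these numbers says how accurate either level is.

With 0.4 kcal/mol, the move of this pair's gap lies within the allowance of 0.4 kcal/mol; the 4-methoxyphenyl member has the lower barrier at B3LYP-D3(BJ)/def2-SVP and at B3LYP-D3(BJ)/def2-TZVP alike: the order holds.

How often such an estimate holds was counted on some computed cases of the class; for further cases it may hold less often.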